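Can you take me through this ring closure, and tell me how high its barrier is and how much that number varies?

Gladly, and we start from the drawing, with no numbers at all: `Cl[C:9]#[N+:2][N-:1]c1ccccc1.[CH2:3]=[CH2:4]>>Cl[C:9]1=[N:2][N:1](c2ccccc2)[CH2:4][CH2:3]1`. On the left, C9 carries a chlorine atom and is joined by a triple bond to N2, and N2 carries the formal positive charge. N2 is bonded in turn to N1, which bears the formal negative charge and the phenyl ring. So the three atoms C9, N2 and N1 make a chain with a substituent on each end and none in the middle. The partner, `[CH2:3]=[CH2:4]`, has two carbons, C3 and C4, joined by a double bond, each carrying two hydrogens and no other group. So swapping C3 and C4 leads to one and the same product.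

Now the right-hand side. C9 is bonded to C3 and N1 to C4, so the two ends of the chain are tied to the two ends of the partner, and a ring of five atoms closes: C9, N2, N1, C4, C3. The chlorine atom stays on C9 and the phenyl ring stays on N1, so each substituent now sits on a ring atom. Count the neighbours of N1 in the product: N2, C4 and the phenyl ring, all through single bonds. C9 and N2 are joined by a double bond, and the formal charges on N2 and N1 are gone, so the product is drawn neutral. C3 and C4 are now two methylene groups of the ring, C3 next to C9 and C4 next to N1. Two bonds form in this step, C9-C3 and N1-C4, and at the saddle point the five reacting atoms form a ring.

What the drawing cannot give is the height of the barrier. Each number in a solvent rests on single points at the gas-phase geometries, in electronic energy at B3LYP-D3(BJ)/def2-SVP, and is set against the gas phase; the barrier is counted from the complex of the two partners; up to 0.5 kcal/mol counts as about the same. For this step the calculation gives a barrier of 2.8 kcal/mol in the gas phase. For acetonitrile, the conductor-like model raises the barrier by 0.9 kcal/mol; SMD raises it by 0.4 kcal/mol: the second counts as about the same as in the gas phase. For toluene, the conductor-like model raises the barrier by 0.5 kcal/mol; SMD lowers it by 0.2 kcal/mol: both count as about the same as in the gas phase. In the conductor-like model the barrier comes out about the same in acetonitrile and in toluene: 0.4 kcal/mol apart. The charges are IAO charges. The labelled atoms are C9, N2 and N1 of the chain and C3 and C4 of the partner: at them C9-C3 and N1-C4 form, C9-N2 goes from a triple bond to a double bond, and C3-C4 drops to a single bond. At the transition state the labelled atoms bear 0.15 e less charge, signs aside, than at the reactant end of the path. Of every 100 steps computed alike whose labelled atoms bear over 0.10 e less charge, signs aside, at the transition state, acetonitrile in the conductor-like model lowers the barrier in 30, leaves it about the same in 35 and raises it in 35: this step is one of the 35 with the higher barrier; in SMD acetonitrile leaves this step's barrier about the same.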